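What has to be known before any height can be quoted? Start with what is drawn: `C[C:7](C#N)=[N+:8]=[N-:5].CC(C)N(C)[C:1]#[N:9]>>CC(C)N(C)[C:1]1=[N:9][N:5]=[N:8][C@@:7]1(C)C#N`. C7 bears a methyl group and a cyano group, and it carries the chain N8 and N5, with the formal positive charge on N8 and the formal negative charge on N5. C1 is the carbon of a second cyano group, triple-bonded to N9. Its other neighbour is a nitrogen carrying a methyl group and an isopropyl group. Which bonds must change? Two bonds form: C7-C1 and N5-N9. C7-N8 drops to a single bond, and C1-N9 drops to a double bond. The product holds a ring of five atoms.

The step drawn here, read from left to right, is a 1,3-dipolar cycloaddition of a diazo compound to a cyano group.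

How high is the barrier of this step, from which zero is it counted, and how much of that height hangs on the method? A height means nothing until its convention is named. Here the level is ωB97M-V/def2-TZVP//B3LYP-D3(BJ)/def2-SVP in the gas phase, energies are told in electronic energy and a barrier is measured from the separated molecules, save where something else is named. For the step the calculation finds a barrier of 23.9 kcal/mol at ωB97M-V/def2-TZVP//B3LYP-D3(BJ)/def2-SVP in the gas phase, in electronic energy, above the separated molecules.

Is the separated pair the sole place to begin the count? The two partners also form a complex, and that minimum is a starting point of its own. The same saddle point carries a barrier of 30.6 kcal/mol at ωB97M-V/def2-TZVP//B3LYP-D3(BJ)/def2-SVP in the gas phase, in electronic energy, above the complex of the two partners. How far apart do the two zeros lie on the geometry's own level? Counted from the complex of the two partners the barrier in electronic energy at B3LYP-D3(BJ)/def2-SVP in the gas phase is 8.1 kcal/mol higher than counted from the separated molecules. The depth of the complex is no sharp number here: in a double-zeta basis close partners borrow each other's basis functions, and that lowers both the complex and the transition state by a few kcal/mol against the separated molecules.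

What happens to the barrier when the structures stay fixed and the electronic method changes? On the geometries optimised at B3LYP-D3(BJ)/def2-SVP, the saddle point's and those of the minima on both sides, the barrier in electronic energy above the separated molecules in the gas phase comes to 20.6 kcal/mol at B3LYP-D3(BJ)/def2-SVP, 23.6 kcal/mol at B3LYP-D3(BJ)/def2-TZVP, 22.3 kcal/mol at M06-2X/6-31G(d), 27.1 kcal/mol at ωB97X-D/def2-TZVP and 23.9 kcal/mol at ωB97M-V/def2-TZVP. Each of these can be set against the geometry's own level. One comparison stays within a single functional: with B3LYP-D3(BJ)/def2-SVP as the reference, B3LYP-D3(BJ)/def2-TZVP//B3LYP-D3(BJ)/def2-SVP gives a barrier, counted from the separated molecules, that is 3.0 kcal/mol higher, in electronic energy in the gas phase. A second changes functional and basis: with B3LYP-D3(BJ)/def2-SVP as the reference, M06-2X/6-31G(d)//B3LYP-D3(BJ)/def2-SVP gives a barrier, counted from the separated molecules, that is 1.7 kcal/mol higher, in electronic energy in the gas phase. The third changes both as well: with B3LYP-D3(BJ)/def2-SVP as the reference, ωB97X-D/def2-TZVP//B3LYP-D3(BJ)/def2-SVP gives a barrier, counted from the separated molecules, that is 6.5 kcal/mol higher, in electronic energy in the gas phase.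

What does a continuum around the molecules do to the count? Two solvents and two models remain to be asked about. At B3LYP-D3(BJ)/def2-SVP, in electronic energy, a conductor-like polarizable continuum model of acetonitrile in place of the gas phase raises the barrier, counted from the separated molecules, by 4.4 kcal/mol, and at B3LYP-D3(BJ)/def2-SVP, in electronic energy, the SMD (solvation model based on density) continuum model of acetonitrile in place of the gas phase raises the barrier, counted from the separated molecules, by 4.7 kcal/mol. The other solvent comes next: at B3LYP-D3(BJ)/def2-SVP, in electronic energy, a conductor-like polarizable continuum model of toluene in place of the gas phase raises the barrier, counted from the separated molecules, by 2.4 kcal/mol, and at B3LYP-D3(BJ)/def2-SVP, in electronic energy, the SMD (solvation model based on density) continuum model of toluene in place of the gas phase raises the barrier, counted from the separated molecules, by 3.6 kcal/mol.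

Where does the step lead? The path ends with a -13.4 kcal/mol reaction energy at ωB97M-V/def2-TZVP//B3LYP-D3(BJ)/def2-SVP in the gas phase, in electronic energy, between the minima at the two ends of the path. The geometry's own level shows a -8.8 kcal/mol reaction energy at B3LYP-D3(BJ)/def2-SVP in the gas phase, in electronic energy, between the minima at the two ends of the path.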